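Let us put both starting structures on the board and read them slowly. The first reaction starts from `[H]/N=[C:6]1/[C:11](=C)[NH:12][NH:10][CH2:5]1`, and the second reaction starts from `C[C:13](=[N:4]/N)/[C:3](C)=[CH:8]/N`.

We stay with the first reaction for a moment. Its molecule is a ring of five atoms, and we walk round it from C6 to C11, N12, N10 and C5, and back to C6. C6 carries an imine nitrogen outside the ring, joined through a double bond and bearing one hydrogen. C11 carries a methylene group outside the ring, again through a double bond. N12 and N10 are neighbours in the ring, each with one hydrogen, and C5 is the ring methylene between N10 and C6. We see no formal charge anywhere in this molecule.

Written out in full, the change is `[H]/N=[C:6]1/[C:11](=C)[NH:12][NH:10][CH2:5]1>>[NH+]#[C:6][CH2-:5].[H]/[N:10]=[NH+:12]/[C-:11]=C`. C6-C11 breaks and C5-N10 breaks, and with these two cuts the ring comes apart into two fragments. One fragment keeps C5, C6 and the former imine nitrogen: `[NH+]#[C:6][CH2-:5]`. It is drawn with a negative charge on C5 and a positive charge on the nitrogen, which now holds a triple bond to C6. The other fragment keeps C11 with its methylene group, then N12 and N10: `[H]/[N:10]=[NH+:12]/[C-:11]=C`. N12-N10 rises to a double bond, N12 is drawn with a positive charge, and C11 is drawn with a negative one. Nothing is joined here that was apart at the start. At the transition state the reacting atoms form a ring of five atoms.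

Now the second reaction. Its molecule is an open chain, and the four atoms that matter stand in a row: N4, C13, C3, C8. C13 bears a methyl group and a double bond to N4, and N4 bears an amino group. C3 bears a methyl group too, and a double bond to C8. C8 bears one hydrogen and an amino group. Again we see no formal charge.

The change is `C[C:13](=[N:4]/N)/[C:3](C)=[CH:8]/N>>C[C:13]12[N:4](N)[C:3]1(C)[CH:8]2N`. C13-C8 forms and C3-N4 forms. C3-C8 drops to a single bond, and C13-N4 drops to a single bond. What we end with is `C[C:13]12[N:4](N)[C:3]1(C)[CH:8]2N`, a small bicycle. One ring of three atoms holds N4, C13 and C3, the other holds C13, C3 and C8, and the two rings share the bond between the two methyl-bearing carbons. Both methyl groups and both amino groups stay where they were, and the product is drawn free of charges. At the transition state the reacting atoms form a ring of four atoms.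

Where are the two alike, read off the board? Each begins as one neutral molecule built of carbon, nitrogen and hydrogen. Each holds a nitrogen-nitrogen bond, a carbon-nitrogen double bond and a carbon-carbon double bond. Where do they part? One opens a ring and the other closes two. One has two bonds that break, the other two bonds that form. One ends in fragments drawn with separated charges, the other in a neutral cage. There are many differences, then, and we keep them all in view. On the count of molecules and on hydrogen, the first reaction's one reactant molecule ends as two molecules, the second reaction's stays one; in neither is a hydrogen among the atoms whose bonds form or break.

Next come the barriers. All barriers here stand at ωB97M-V/def2-TZVP on geometries from B3LYP-D3(BJ)/def2-SVP in the gas phase; each barrier is counted from the minimum at the reactant end of the path. Zero-point and thermal terms come from the frequencies at B3LYP-D3(BJ)/def2-SVP, at 298.15 K. The first reaction's barrier in kcal/mol: electronic energy 87.9; with zero-point energy 82.8; enthalpy 83.8; free energy (harmonic, 1 atm) 81.5; free energy (low modes after Grimme, 1 M) 81.7. For the second reaction, in kcal/mol: 84.1 in electronic energy, 82.0 with zero-point energy, 81.8 as an enthalpy, 82.3 as a free energy (harmonic, 1 atm), 82.3 as a free energy (low modes after Grimme, 1 M).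

What does the zero-point energy do to each barrier? In the calculation, adding zero-point energy moves the first reaction's barrier by -5.1 kcal/mol and the second reaction's by -2.1 kcal/mol: the first reaction's step is the lower by 3.0 kcal/mol. And the step from enthalpy to free energy? Here going from enthalpy to free energy (harmonic, 1 atm) moves the second reaction's barrier by +0.5 kcal/mol and the first reaction's by -2.3 kcal/mol: the second reaction's step is the higher by 2.8 kcal/mol.

How do the two zero-point steps sit among other computed reactions of their kind? For the ring that comes apart, -5.1 kcal/mol is the first reaction's zero-point step; the 1,588 computed reactions in which one molecule ends as more have a median of -4.2 kcal/mol, with the first tenth at -6.1 kcal/mol and the last at -2.3 kcal/mol: it lies between the two tenths. For the chain that closes, -2.1 kcal/mol is the second reaction's zero-point step; the 5,363 computed reactions in which one molecule stays one have a median of -2.2 kcal/mol, with the first tenth at -3.9 kcal/mol and the last at -0.9 kcal/mol: it lies between the two tenths.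

The fifth kind of energy also moves the standard state. A move of the standard state from 1 atm to 1 M changes neither free-energy barrier: one species goes in and one saddle point comes out in each reaction.

Where does all this leave the two barriers relative to each other? Followed from one end of the series to the other, the first reaction's barrier is the higher by 3.8 kcal/mol in electronic energy and the lower by 0.6 kcal/mol in free energy (low modes after Grimme, 1 M): the two have changed places. And how common is such a zero-point ordering among pairs like ours? On that count, the zero-point step is the lower for the reaction whose molecule ends as more, as in 66 of 100 pairs of this kind.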